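The reaction is `C/[C:1](C#N)=[CH:5]/[N:8](O)[OH:3]>>C[C@@H:1](C#N)/[CH:5]=[N+:8](/O)[O-:3]`. In the reactant `C/[C:1](C#N)=[CH:5]/[N:8](O)[OH:3]`, C1 carries a methyl group and a cyano group and is joined to C5 by a double bond. C5 bears one hydrogen and is bonded to N8. N8 in turn carries two hydroxyl groups, one of which is O3 with its hydrogen H3. In the product `C[C@@H:1](C#N)/[CH:5]=[N+:8](/O)[O-:3]`, the former H3 sits on C1, which now has four substituents, and O3 is drawn as an oxide on a positively charged N8. One bond forms, C1-H3, and one bond breaks, O3-H3. Of the other bonds, C1-C5 drops to a single bond, while N8-C5 rises to a double bond. The atoms C1, C5, N8, O3 and H3 make up a ring of five atoms at the transition state, so the hydrogen passes from oxygen to carbon within one molecule.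

From the structures one would expect the nitrogen to push electron density through C5 toward C1, and the cyano group would pull it the same way. The forecaster reasoned that C1 should therefore be the natural site to receive the proton. The forecaster argued that the tight ring would force the hydrogen along a bent line between oxygen and carbon, and that this would make the transfer costly even with a helpful charge pattern. The forecaster judged that the cyano group would ease the cost by steadying the carbanion-like character growing at C1. The forecaster thought the hydroxyl proton to be the mobile partner, so that the bond to oxygen should stretch first and the bond to carbon should form only afterwards. Both changes were expected around one saddle point, with no plateau in between. The forecaster reasoned that the step would be only mildly product-favoured, and it reasoned that the transition state would then have an intermediate geometry.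

Two conventions are needed for following the path: charges are IAO charges and bond orders are Wiberg bond orders in the IAO basis, and energies are given in electronic energy at B3LYP-D3(BJ)/def2-SVP in the gas phase, unless something else is named, and a barrier is counted from the minimum at the reactant end of the path. The thing to watch on the way up is where H3 stands between its two partners. On the reactant side of the summit, 48% into the stretch of the path in which the bonds change, the electronic energy at B3LYP-D3(BJ)/def2-SVP in the gas phase stands at 29.2 kcal/mol above the minimum at the reactant end of the path; C1-H3 is 1.73 Å long (bond order 0.19), O3-H3 is 1.07 Å long (0.65). The top of the profile comes next. The calculation gives a 32.8 kcal/mol barrier in electronic energy above the minimum at the reactant end of the path at B3LYP-D3(BJ)/def2-SVP in the gas phase, and a single-point energy on the same geometry yields a 35.4 kcal/mol barrier in electronic energy above the minimum at the reactant end of the path at ωB97M-V/def2-TZVP//B3LYP-D3(BJ)/def2-SVP in the gas phase. For the height of the climb, the blind forecast of 32.0 kcal/mol for the barrier in electronic energy above the minimum at the reactant end of the path at B3LYP-D3(BJ)/def2-SVP in the gas phase was 0.8 kcal/mol too low, which counts as a hit. Where does this summit lie along the bond changes? The transition state comes at 60% of the stretch of the path in which the bonds change. The blind forecast that the transition state would be central holds: judged by how far the bond changes have come, the transition state is central. Beyond the summit the same two distances are the ones to look at again: 75% into the stretch of the path in which the bonds change, the electronic energy at B3LYP-D3(BJ)/def2-SVP in the gas phase stands at 24.0 kcal/mol above the minimum at the reactant end of the path; C1-H3 is 1.29 Å long (bond order 0.66), O3-H3 is 1.51 Å long (0.20). The remaining questions concern the sequence of the two bonds to H3 and the form of the profile. As to the sequence, the blind forecast that O3-H3 would change before C1-H3 along the path does not hold: along the path O3-H3 and C1-H3 change together. On the form of the profile, the forecast that the path would run in one stage holds: the path has a single stage.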